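Begin with me at the reactant end of the path, where every bond still stands as drawn. Two molecules lie in front of you, and here is the step that joins them: `C=C[N:7]=[N+:1]=[N-:4].C[C:3](C1CCCC1)=[CH2:9]>>C=C[N:7]1[N:1]=[N:4][C@@:3](C)(C2CCCC2)[CH2:9]1`. As drawn, from left to right, this step is a 1,3-dipolar cycloaddition of an azide to an alkene.

Take a moment over the labels, because you will need them all the way along. The molecule on the left is the azide `C=C[N:7]=[N+:1]=[N-:4]`. Its chain of three nitrogens runs N7, N1, N4. N7 carries a vinyl group, N1 bears the formal positive charge and N4 the formal negative charge. N7-N1 and N1-N4 are both drawn as double bonds.

The molecule on the right is the alkene `[CH2:9]=[C:3](C)C1CCCC1`. Its double bond is C9-C3. C9 is a methylene end, and C3 carries a methyl group and a cyclopentyl group, so C3 has no hydrogen on it.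

Now read across the arrow. Two bonds form: N7-C9 joins one end of the nitrogen chain to the methylene end, and N4-C3 joins the other end of the chain to the substituted carbon. That closes a ring through N7, N1, N4, C3 and C9. The vinyl group stays on N7, and the methyl and cyclopentyl groups stay on C3, which is a stereocentre in the product as drawn. N7-N1 drops to a single bond, and C9-C3 drops to a single bond. N1-N4 is drawn as a double bond on both sides, and the formal charges on N1 and N4 are gone from the product as drawn.

You can read all of this off the structures. Now we walk the path, with two conventions in hand. Unless the sentence names something else, read every energy as electronic energy at B3LYP-D3(BJ)/def2-SVP in the gas phase and every barrier as measured from the complex of the two partners. Also, by bond order is meant the Wiberg bond order in the IAO basis, by charge the IAO charge.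

Keep your eye on two pairs of atoms, N7 with C9 and N4 with C3. In the calculation, at 25% of the stretch of the path in which the bonds change, the electronic energy at B3LYP-D3(BJ)/def2-SVP in the gas phase is 16.6 kcal/mol above the complex of the two partners, with N7-C9 at 2.35 Å (bond order 0.15), N4-C3 at 2.36 Å (0.16).

Where does the transition state lie? The transition state lies at 43% of the stretch of the path in which the bonds change.

How high is it? The calculation finds a barrier of 18.9 kcal/mol above the complex of the two partners, in electronic energy at B3LYP-D3(BJ)/def2-SVP in the gas phase. Beside that figure stands a barrier of 24.3 kcal/mol above the complex of the two partners, in electronic energy at ωB97M-V/def2-TZVP//B3LYP-D3(BJ)/def2-SVP in the gas phase.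

How far have the bond changes come there? Judged by how far the bond changes have come at the transition state, 33% on average (under 40% early, over 60% late), the transition state is early; the per cent of the stretch says where it lies on the way, which is another measure. The path has a single stage.

What do you find at N7-C9 and N4-C3 on the other side of the transition state? On the computed path, at 96% of the stretch of the path in which the bonds change, the electronic energy at B3LYP-D3(BJ)/def2-SVP in the gas phase is 11.3 kcal/mol below the complex of the two partners, with N7-C9 at 1.62 Å (bond order 0.89), N4-C3 at 1.60 Å (0.89). At 96% of that stretch the path is not yet at its end: the energy there lies 13.5 kcal/mol above the minimum at the product end of the path. The calculation gives a reaction energy of -24.8 kcal/mol between the minima at the two ends of the path, in electronic energy at B3LYP-D3(BJ)/def2-SVP in the gas phase.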